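What exactly changes between the two sides of `COc1ccccc1[SiH2:8][C:2](C)=[O:6]>>COc1ccccc1[SiH2:8][O:6][C:2]C`?

Start with what sits on the reacting atoms. Si8 carries two hydrogens and a benzene ring, and that ring has a methoxy group on the carbon next to the one bonded to silicon. C2 carries a methyl group, and it is joined to Si8 by a single bond and to O6 by a double bond. As drawn, from left to right, this step is a 1,2-shift of silicon from carbon to oxygen in an acylsilane. The molecule on the left is a carbonyl compound whose carbonyl carbon stands between the methyl group and the silicon. The molecule on the right is a neutral isomer with the chain Si8, O6, C2. The new bond is Si8-O6, and Si8-C2 is lost. C2-O6 drops to a single bond. In the reactant, O6 has one neighbour, C2; in the product, it has two, C2 and Si8. C2 has three neighbours in the reactant: Si8, O6 and the methyl carbon. In the product, it has two, O6 and the methyl carbon, and it carries no hydrogen. As drawn, it is a carbene carbon.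

Both levels are run on one set of geometries, from B3LYP-D3(BJ)/def2-SVP; the comparison is of electronic energies in the gas phase; by reaction energy is meant the difference between the reactant and the product, each at its lowest located minimum. This step's reaction energy is 27.0 kcal/mol at M06-2X/def2-TZVP and 28.0 kcal/mol at ωB97M-V/def2-TZVP: the reaction energy shifts by +1.0 kcal/mol. Over 105 counted steps of this class, the same change of level shifts the reaction energy by +0.6 kcal/mol in the median, by +0.3 kcal/mol to +0.8 kcal/mol in eight of ten; among those counted, this step lies over that span. On a further step of the class, add 0.6 kcal/mol to its reaction energy at M06-2X/def2-TZVP to estimate the one at ωB97M-V/def2-TZVP, usually to within 0.3 kcal/mol (how far that span reaches from its median); the margin is on the shift between the two levels alone, not on how accurate either level is. Applied to this step, the rule turns 27.0 kcal/mol into 27.6 kcal/mol (plus 0.6 kcal/mol); at ωB97M-V/def2-TZVP the calculation gives 28.0 kcal/mol; the two values lie 0.4 kcal/mol apart, outside the margin.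

How often such an estimate holds was counted on some computed cases of the class; for further cases it may hold less often.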